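`C[C:5]1=[C:10](C(F)(F)F)[C@H:2]2[C:4](C(F)(F)F)=[CH:11][C@@H:8]1[C:9](=O)[O:3]2`

C8-C9 and C2-O3 are the two bonds that have to break in `C[C:5]1=[C:10](C(F)(F)F)[C@H:2]2[C:4](C(F)(F)F)=[CH:11][C@@H:8]1[C:9](=O)[O:3]2>>O=[C:9]=[O:3].C[c:5]1[cH:8][cH:11][c:4](C(F)(F)F)[cH:2][c:10]1C(F)(F)F`. As drawn, from left to right, this step is a retro-Diels-Alder loss of carbon dioxide from the bicyclic adduct of a 2-pyrone and an alkyne.

Start with the left side. The reactant is a compact bicycle with two bridgehead carbons, C2 and C8, and each of these carries one hydrogen. Three bridges of two atoms each run between them, giving six-membered rings. One bridge is the ester link: C9 is the carbonyl carbon, bonded to C8, and O3 is the ring oxygen, bonded to C9 and to C2. The second bridge is the double bond C5-C10, with C5 joined to C8 and C10 joined to C2. The third bridge is the double bond C4-C11, with C11 joined to C8 and C4 joined to C2.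

Now the groups on these atoms. C5 carries a methyl group. C10 and C4 each carry a trifluoromethyl group, and both of these carbons are neighbours of C2. C11 carries a hydrogen. So C2 bears the ring oxygen and sits between the two carbons with trifluoromethyl groups, while C8 bears the carbonyl carbon and sits between the carbon with the methyl group and the carbon with the hydrogen.

Now the right side. Cutting C8-C9 and C2-O3 removes the whole ester bridge as one small molecule, carbon dioxide. C9 keeps its carbonyl oxygen, and O3-C9 rises to a double bond. The six carbons C2, C10, C5, C8, C11 and C4 were already joined in a ring in the reactant, and they stay joined in that same order. That ring is drawn as a benzene ring in the product, where C2 and C8 are ordinary ring carbons, each still with its hydrogen. The substituents stay where they were: the methyl group on C5, one trifluoromethyl group on the neighbouring C10, and the other on C4, straight across the ring from C5. One molecule goes in, and two come out.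

Counted from the minimum at the reactant end of the path, the energies are electronic, at B3LYP-D3(BJ)/def2-SVP in the gas phase; how far a bond has come is measured by the share made of its change in Wiberg bond order from end to end of the path. This step's barrier is 15.9 kcal/mol and its reaction energy -51.6 kcal/mol. At the saddle point C8-C9 measures 1.78 Å (bond order 0.62) and C2-O3 measures 1.90 Å (bond order 0.46). At the saddle point the two breaking bonds have come 40% of their way on the mean; its class, 372 steps computed alike, has a median of 39%, with eight of ten from 36% to 41%: this step lies at the upper edge of that span, within a point of its end. These steps split at their median reaction energy, -53.4 kcal/mol: the more downhill half has its saddle points at a median of 39%, the other half at 39%: within a point of each other: in this class the two halves do not part; this step is of the less downhill half. Over 167 classes computed alike the classes' saddle points lie at a median of 26% in the most downhill third of the classes, by their median reaction energies (-107.9 kcal/mol to -35.0 kcal/mol), of 39% in the middle third and of 51% in the third at the uphill end (-7.8 kcal/mol to +38.4 kcal/mol); this step's class, at -53.4 kcal/mol, stands in the first third; for related steps textbooks know this direction, the more downhill the earlier the saddle point, as the Hammond postulate. Of every 100 steps of this step's class 0 have the bond in C8-C9's place further along at the saddle point, 83 the one in C2-O3's place, and in 17 the two are level or no call can be made; in this step C2-O3 is the further along. In this step's class the bonds have come within 3 points of the class's median in eight of ten or more of the steps: so much to allow for on a next step of the class.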